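`CC/[CH:9]=[N+:1](/C)[CH2-:2].CO[C:3](C)=[CH2:7]`

Start with the ring of five atoms in which the bonds change: C9, N1, C2, C7 and C3. Here is the reaction as drawn, and I want you to read it slowly: `CC/[CH:9]=[N+:1](/C)[CH2-:2].CO[C:3](C)=[CH2:7]>>CC[C@H:9]1[N:1](C)[CH2:2][CH2:7][C@@:3]1(C)OC`. As drawn, from left to right, this step is a 1,3-dipolar cycloaddition of an azomethine ylide to an alkene.

Take the left partner. You see a chain of three atoms, C9, N1 and C2. C9 carries an ethyl group and a hydrogen, and it is drawn with a double bond to N1. N1 carries a methyl group and the formal positive charge. C2 is a methylene end with the formal negative charge. Now the right partner. C3 carries a methoxy group and a methyl group, and it is drawn with a double bond to C7, a methylene end.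

What must happen to get to the product? Two bonds form: C9-C3 and C2-C7. Compare the two sides of the arrow and you also find that C9-N1 drops to a single bond and C3-C7 drops to a single bond. In the drawn product neither N1 nor C2 carries a formal charge. You can check the new ring by walking round it: from N1 to C2, to C7, to C3, to C9 and back to N1. The chain of the left partner and the two atoms of the right partner make up that ring, and C9 and C3 are both drawn as stereocentres.

You need two conventions for what comes now. Here the level is B3LYP-D3(BJ)/def2-SVP in the gas phase, energies are told in electronic energy and a barrier is measured from the complex of the two partners, save where something else is named. Also, the bond orders are of Wiberg's kind, in the IAO basis. The path runs in one stage.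

Where does the transition state lie? 40% of the stretch of the path in which the bonds change lies before the transition state. Take C9 and C3, then C2 and C7. 40% into the stretch of the path in which the bonds change, the electronic energy at B3LYP-D3(BJ)/def2-SVP in the gas phase stands at 11.6 kcal/mol above the complex of the two partners; C9-C3 is 2.43 Å long (bond order 0.27), C2-C7 is 2.39 Å long (0.31).

How high is the transition state? It carries an 11.6 kcal/mol barrier above the complex of the two partners, in electronic energy at B3LYP-D3(BJ)/def2-SVP in the gas phase. Beside that barrier stands a 14.0 kcal/mol barrier above the complex of the two partners, in electronic energy at ωB97M-V/def2-TZVP//B3LYP-D3(BJ)/def2-SVP in the gas phase.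

How far have the bond changes come at the transition state? Judged by how far the bond changes have come at the transition state, 30% on average (under 40% early, over 60% late), the transition state is early; the per cent of the stretch says where it lies on the way, which is another measure.

And what do C9-C3 and C2-C7 look like near the close of the stretch? 99% into the stretch of the path in which the bonds change, the electronic energy at B3LYP-D3(BJ)/def2-SVP in the gas phase stands at 38.6 kcal/mol below the complex of the two partners; C9-C3 is 1.72 Å long (bond order 0.88), C2-C7 is 1.59 Å long (0.98). From the point at 99% of that stretch the energy has 14.2 kcal/mol yet to fall to the minimum at the product end of the path. The step comes out with a reaction energy that comes to -52.8 kcal/mol between the minima at the two ends of the path, in electronic energy at B3LYP-D3(BJ)/def2-SVP in the gas phase.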